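`C[C:4](=O)[C@@:7]1(C)[CH:8]=[CH:5][CH:9]=[CH:1]1`

A: Both reactions share one core, a five-membered carbon ring with an acetyl group on one ring carbon. That ring carbon is C7, and the acetyl carbon is C4. The methyl member is `C[C:4](=O)[C@@:7]1(C)[CH:8]=[CH:5][CH:9]=[CH:1]1>>C[C:4](=O)[C@@H:8]1[C:7](C)=[CH:1][CH:9]=[CH:5]1`, and the (methoxycarbonyl)methyl member is `COC(=O)C[C@:7]1([C:4](C)=O)[CH:8]=[CH:5][CH:9]=[CH:1]1>>COC(=O)C[C:7]1=[CH:1][CH:9]=[CH:5][C@@H:8]1[C:4](C)=O`.

B: What do the drawings say about the bonds?

A: C4 moves from C7 to the neighbouring ring atom C8. C4-C8 forms and C4-C7 breaks. C7-C1 and C5-C9 rise to double bonds, while C8-C5 and C9-C1 drop to single bonds. All of that is common to the two reactions.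

B: And what is changed?

A: One group only, the one on C7 beside the acetyl group: methyl in one member, (methoxycarbonyl)methyl in the other. C7 is itself a reacting atom. It gives up C4 and ends in a ring double bond to C1. The changed group stands directly on that atom and stays there.

B: Then the questions are open. What does the group do to the barrier? Which bond does it touch at the transition state, the one on its own carbon or the one forming at C8? And where does the step end?

A: Energies first. What follows is electronic energy at ωB97M-V/def2-TZVP on geometries from B3LYP-D3(BJ)/def2-SVP in the gas phase wherever nothing else is named, with each barrier counted from the reactant at its lowest located minimum. In the calculation, from the (methoxycarbonyl)methyl member to the methyl member the barrier in electronic energy above the reactant at its lowest located minimum at ωB97M-V/def2-TZVP//B3LYP-D3(BJ)/def2-SVP in the gas phase goes down by 1.1 kcal/mol, from 23.0 kcal/mol to 21.9 kcal/mol.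

B: Now the transition states, one member at a time. The group stands on C7. In the methyl member, what is the length of C4-C7, and of the new bond C4-C8 beside it?

A: In the optimised structure, C4-C8 at the transition state of the methyl member, 1.92 Å, and C4-C7, 1.93 Å, are about the same.

B: And the (methoxycarbonyl)methyl member?

A: For that member, C4-C8 at the transition state of the (methoxycarbonyl)methyl member, 1.92 Å, and C4-C7, 1.93 Å, are about the same.

B: Lengths are one measure. How far has each bond come by bond order, and do the two members part there?

A: By bond order is meant the Wiberg bond order in the IAO basis, at B3LYP-D3(BJ)/def2-SVP. Setting the members side by side, the two members are about the same in the C4-C8 distance, the C4-C7 distance, the share of its change in bond order that C4-C8 has made and the share of its change in bond order that C4-C7 has made, all at the transition state.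

B: Where does the saddle point stand on the path between reactant and product?

A: The transition state is central in both members.

B: Then the end of the step. Each product has the acetyl group on C8 and a ring double bond at C7, the carbon that carries the changed group. How do the two reactions compare from one side to the other?

A: For the two ends of the step, the reaction energy in electronic energy between the separate, relaxed molecules of the two sides at ωB97M-V/def2-TZVP//B3LYP-D3(BJ)/def2-SVP in the gas phase for the methyl member, -2.3 kcal/mol, is lower than that for the (methoxycarbonyl)methyl member, -0.5 kcal/mol.

B: One more pair of barriers, from the calculation that produced the geometries?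

A: There, the barrier in electronic energy above the reactant at its lowest located minimum at B3LYP-D3(BJ)/def2-SVP in the gas phase for the (methoxycarbonyl)methyl member, 20.3 kcal/mol, is higher than that for the methyl member, 19.1 kcal/mol.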